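`C[C@@:1]12[N:5]=[N:4][C@@H:6]([N:3]=[N:11]1)[C:10](C)=[CH:7]2>>C[c:1]1[n:5][n:4][cH:6][c:10](C)[cH:7]1.[N:3]#[N:11]`

`COB(OC)[C:10]1=[CH:7][C@@:1]2(C)[N:5]=[N:4][C@@H:6]1[N:3]=[N:11]2>>COB(OC)[c:10]1[cH:6][n:4][n:5][c:1](C)[cH:7]1.[N:3]#[N:11]`

Read from left to right, both reactions drawn here are of one class: each is a retro-Diels-Alder loss of dinitrogen from the bicyclic adduct of an azine and an alkyne.

Both reactions share one skeleton and one bond-breaking event. The reactant in each is a bicycle with two bridgehead carbons, C1 and C6, linked by three bridges of two atoms: N5 and N4, joined by a double bond; N11 and N3, also joined by a double bond; and C7 and C10, joined by a carbon-carbon double bond. Every ring of the bicycle has six members. C1 carries a methyl group in both reactants, while C6 and C7 carry one hydrogen each. In both reactions two bonds break, C1-N11 and N3-C6, and as drawn no new bond forms between atoms that were apart. N3 and N11 leave as dinitrogen. C1, N5, N4, C6, C10 and C7 stay behind as one pyridazine ring.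

The one group that differs stands on C10: a methyl group in the methyl member, and a dimethoxyboryl group, bound through boron, in the dimethoxyboryl member. C10 keeps all its drawn neighbours. It is bonded directly to C6, and the group therefore sits next to an atom that loses a bond. The methyl member gives a pyridazine with methyl groups on C1 and C10; the dimethoxyboryl member gives one with a methyl group on C1 and the dimethoxyboryl group on C10.

Each structure is the one optimised at B3LYP-D3(BJ)/def2-SVP, whatever the level of its energy; gaps of 1.0 kcal/mol or less are left uncalled; both members' barriers are counted from the reactant at its lowest located minimum; the numbers compared are electronic energies in the gas phase. For the methyl member the barrier at B3LYP/def2-SVP is 1.1 kcal/mol, for the dimethoxyboryl member it is 2.5 kcal/mol: the two lie 1.4 kcal/mol apart, and the methyl member has the lower barrier. At B3LYP-D3(BJ)/def2-SVP, the methyl member has a barrier of 1.1 kcal/mol and the dimethoxyboryl member one of 2.5 kcal/mol: the two lie 1.4 kcal/mol apart, and the methyl member has the lower barrier. Going from B3LYP/def2-SVP to B3LYP-D3(BJ)/def2-SVP, the barrier of the methyl member moves by 0.0 kcal/mol, that of the dimethoxyboryl member by 0.0 kcal/mol; the gap, the dimethoxyboryl member's barrier less the methyl member's, stays at +1.4 kcal/mol: unchanged to the tenth. Across 53 counted pairs of 42 reactions in this class, by size, the median move is 0.1 kcal/mol for a barrier and 0.1 kcal/mol for a gap, and eight gaps of ten move by 0.1 kcal/mol or less; the order that is called at B3LYP/def2-SVP, in 13 pairs, stands at B3LYP-D3(BJ)/def2-SVP in 8, is turned round in none and is too close to call in 5; this pair is one of those counted. For a further pair of this class, take the gap at B3LYP/def2-SVP as the estimate of the gap at B3LYP-D3(BJ)/def2-SVP, usually to within 0.1 kcal/mol; a single barrier moves no further here than a gap: 0.1 kcal/mol in the median against 0.1 kcal/mol; these numbers leave aside how near either level comes to the truth. Here the gap moves by 0.0 kcal/mol, which is within the allowance of 0.1 kcal/mol; the pair's order holds: the methyl member has the lower barrier at B3LYP/def2-SVP and at B3LYP-D3(BJ)/def2-SVP.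

How often such an estimate holds was counted on some computed cases of the class; for further cases it may hold less often.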